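`Fc1c(F)c(F)c([C:4]([CH:1]=[C:2]=[O:6])=[O:9])c(F)c1F.CO[C:8]#[CH:10]>>CO[c:8]1[o:9][c:4](-c2c(F)c(F)c(F)c(F)c2F)[cH:1][c:2](=[O:6])[cH:10]1`

`c1ccc(O[C:4]([CH:1]=[C:2]=[O:6])=[O:9])cc1.CO[C:8]#[CH:10]>>CO[c:8]1[o:9][c:4](Oc2ccccc2)[cH:1][c:2](=[O:6])[cH:10]1`

Read from left to right, both reactions drawn here are of one class: each is a [4+2] cycloaddition of an alpha-oxoketene with an alkyne to a 4H-pyran-4-one.

The alkyne and the ketene chain are the same in the pentafluorophenyl member and the phenoxy member. The alkyne carries a methoxy group on C8 and a hydrogen on C10. In the other molecule of each reaction, C2 bears O6 and is double-bonded to C1, C1 bears one hydrogen and is joined to the carbonyl carbon C4, and C4 bears O9. The chain O9, C4, C1, C2 has O9 and C2 as its ends, and these ends meet the two alkyne carbons. Two bonds form in both reactions: O9-C8 and C2-C10. No bond breaks as drawn. In the drawn products, C4-C1 rises to a double bond, while O9-C4 and C1-C2 each drop to a single bond. The triple bond C8-C10 becomes a double bond, and O6 stays on C2 as a carbonyl oxygen.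

The one group that is changed stands on C4. In the pentafluorophenyl member, C4 carries a benzene ring with five fluorines, bound through a ring carbon. In the phenoxy member, C4 carries a plain phenyl ring, bound through an oxygen. C4 takes on no new neighbour atom, and it stands directly beside O9, one end of the new bond O9-C8. Each product holds a six-membered ring of five carbons and one oxygen. The methoxy group stands on C8 and the changed group on C4, the two neighbours of O9, with the carbonyl at C2 across the ring from O9.

The zero of both barriers is the separated molecules; the numbers compared are electronic energies in the gas phase; a gap is called only where it is larger than 1.0 kcal/mol; one set of geometries, from B3LYP-D3(BJ)/def2-SVP, serves both levels.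

The pentafluorophenyl member's barrier stands at 8.1 kcal/mol and the phenoxy member's at 10.2 kcal/mol at M06-2X/def2-TZVP; the pentafluorophenyl member's is the lower by 2.1 kcal/mol.

For the pentafluorophenyl member the barrier at ωB97M-V/def2-TZVP is 7.7 kcal/mol, for the phenoxy member it is 9.6 kcal/mol; the gap is 1.9 kcal/mol, and the lower barrier is the pentafluorophenyl member's.

Going from M06-2X/def2-TZVP to ωB97M-V/def2-TZVP, the barrier of the pentafluorophenyl member moves by -0.4 kcal/mol, that of the phenoxy member by -0.6 kcal/mol; the gap, the phenoxy member's barrier less the pentafluorophenyl member's, goes from +2.1 kcal/mol to +1.9 kcal/mol: a move of 0.2 kcal/mol.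

For the 333 pairs counted in this class, which 229 reactions make up, 0.9 kcal/mol is the median size of a barrier's move and 0.3 kcal/mol that of a gap's; eight of ten gaps move by 0.5 kcal/mol or less; counted over the 231 pairs whose gap is called at M06-2X/def2-TZVP: the same order at ωB97M-V/def2-TZVP in 212, the other order in none, too close to call in 19; the count takes in this pair too.

As for a further pair of this class, the gap at M06-2X/def2-TZVP carries over to ωB97M-V/def2-TZVP as it is, within 0.5 kcal/mol in eight cases of ten; a barrier by itself moves by 0.9 kcal/mol in the median, at least twice as far as a gap (0.3 kcal/mol); what is counted is what the change of level does to a pair's gap, not the error of either level.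

This pair's gap moves by 0.2 kcal/mol, within the allowance of 0.5 kcal/mol; the pair's order holds: the pentafluorophenyl member has the lower barrier at M06-2X/def2-TZVP and at ωB97M-V/def2-TZVP.

How often such an estimate holds was counted on some computed cases of the class; for further cases it may hold less often.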